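Let us begin with what the two paths share, the same pair of molecules on the board. One is `CC[C:2]#[N+:6][N-:5]C`: a chain of C2, N6 and N5, with an ethyl group on C2, a methyl group on N5, a formal positive charge on N6 and a formal negative charge on N5. The other is `C/[CH:1]=[CH:7]\CC#N`, whose double bond joins C1, carrying a methyl group, to C7, carrying a methylene that bears the cyano group. Each end of the chain has to find one carbon of that double bond, and a ring of five atoms closes, built from C2, N6, N5, C1 and C7. C1-C7 drops to a single bond. C2-N6, drawn triple on the left, is drawn double in the ring. All of that is common ground.

Now the fork. There are two ways to pair the ends. Path 1 is drawn as `CC[C:2]#[N+:6][N-:5]C.C/[CH:1]=[CH:7]\CC#N>>CC[C:2]1=[N:6][N:5](C)[C@H:7](CC#N)[C@@H:1]1C`: C2-C1 forms and N5-C7 forms, and the methylene with the cyano group stands on the ring carbon bonded to N5. Path 2 is `CC[C:2]#[N+:6][N-:5]C.C/[CH:1]=[CH:7]\CC#N>>CC[C:2]1=[N:6][N:5](C)[C@H:1](C)[C@@H:7]1CC#N`: C2-C7 forms and N5-C1 forms, and the methyl group stands on the ring carbon bonded to N5. The same atoms make up the ring, yet the two products are different constitutional isomers, `CCC1=NN(C)[C@H](CC#N)[C@@H]1C` and `CCC1=NN(C)[C@H](C)[C@@H]1CC#N`.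

That leaves us some questions for the board. How far have the two new bonds come at each transition state? Does either new bond run ahead of its partner? How high is each barrier, and how far apart do the two stand? And where does the charge sit on the atoms that make the new bonds?

A word on our conventions before we read anything off: bond orders are Wiberg bond orders in the IAO basis and charges are IAO charges, at B3LYP-D3(BJ)/def2-SVP.

We take path 1 to its transition state, where the reacting atoms form a ring of five atoms. The optimised structure has 2.35 Å for C2-C1 and 2.40 Å for N5-C7 at the transition state of path 1. Is one bond in front? At the transition state of path 1, C2-C1 and N5-C7 are about equally far along.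

Now path 2, with its own pairing and again a ring of five reacting atoms. Here the calculation finds 2.38 Å for C2-C7 and 2.30 Å for N5-C1 at the transition state of path 2. And the balance between the two bonds? At the transition state of path 2, N5-C1 and C2-C7 are about equally far along. Where along each path do these saddle points stand? The transition state is early in both paths.

Now the heights. What follows is electronic energy at ωB97M-V/def2-TZVP on geometries from B3LYP-D3(BJ)/def2-SVP in the gas phase, with each barrier counted from the separated molecules, wherever nothing else is named. In the calculation, the barrier in electronic energy above the separated molecules at ωB97M-V/def2-TZVP//B3LYP-D3(BJ)/def2-SVP in the gas phase on path 1, 4.2 kcal/mol, and that on path 2, 4.4 kcal/mol, are about the same. Set against each other, the barrier in electronic energy above the separated molecules at ωB97M-V/def2-TZVP//B3LYP-D3(BJ)/def2-SVP in the gas phase of path 2 and that of path 1 lie 0.2 kcal/mol apart, which counts as about the same. For the fork as a whole, path 1 and path 2 lie too close to name a winner.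

What of the two ring products? The reaction energy in electronic energy between the separate, relaxed molecules of the two sides at ωB97M-V/def2-TZVP//B3LYP-D3(BJ)/def2-SVP in the gas phase on path 1, -73.0 kcal/mol, and that on path 2, -72.4 kcal/mol, are about the same.

Now the charges at the two saddle points, beginning with the carbon of the chain. The charge on C2 at the transition state of path 1, 0.03 e, and that at the transition state of path 2, 0.02 e, are about the same. Turning to the other atoms that make bonds, path 1 shows a charge of -0.23 e on N5 at the transition state of path 1, beside a charge of -0.14 e on C1 and a charge of -0.14 e on C7. Path 2 shows a charge of -0.21 e on N5 at the transition state of path 2, beside a charge of -0.18 e on C7 and a charge of -0.10 e on C1.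

One last look at the two barriers: the barrier in electronic energy above the separated molecules at B3LYP-D3(BJ)/def2-SVP in the gas phase on path 1, 0.7 kcal/mol, and that on path 2, 0.3 kcal/mol, are about the same.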